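Read as drawn, the reaction `CCO[C:6](=[O:9])[CH2:8][SiH:7](C)C>>CCO[C:6]([O:9][SiH:7](C)C)=[CH2:8]` places a silicon atom and an ester carbonyl carbon on the two sides of one methylene group. The step drawn here, read from left to right, is a 1,3-shift of a silyl group from carbon to oxygen. The reactant `CCO[C:6](=[O:9])[CH2:8][SiH:7](C)C` is an ethyl ester with a silyl group on the carbon next to the carbonyl. The methylene carbon C8 bears two hydrogens and is bonded to the ester carbon C6 and to Si7. Si7 carries two methyl groups and one hydrogen, and its fourth bond is the one to C8. C6 has three neighbours: C8, the carbonyl oxygen O9, joined by a double bond, and the ethoxy oxygen, joined by a single bond. O9 has C6 as its sole neighbour. Neither species has a ring as drawn, and neither has a formal charge. The two molecules are isomers: the ethyl group, the ethoxy oxygen and the two methyl groups and hydrogen on silicon are the same on both sides of the arrow. At silicon, Si7-C8 breaks and Si7-O9 forms. Between the other atoms, C8-C6 rises to a double bond and C6-O9 drops to a single bond. In the product `[CH2:8]=[C:6](OCC)[O:9][SiH:7](C)C`, C8 is a methylene end with its two hydrogens, C6 bears two singly bonded oxygens, and O9 links C6 to Si7. Barriers from the reactant at its lowest located minimum, in electronic energy, in the gas phase, on geometries optimised at B3LYP-D3(BJ)/def2-SVP. The barrier of this step: 35.8 kcal/mol at M06-2X/def2-TZVP; 35.1 kcal/mol at ωB97M-V/def2-TZVP; the move, -0.7 kcal/mol. That move has a median of -0.6 kcal/mol in its class (118 steps computed alike) and runs from -0.9 kcal/mol to -0.4 kcal/mol in eight of ten: this step lies inside that span. In eight of ten or more of these steps the class's median, added to the barrier at M06-2X/def2-TZVP, gave the barrier at ωB97M-V/def2-TZVP to within 0.3 kcal/mol: on a next step of the class computed alike allow for that much. For this step the sum is 35.2 kcal/mol and the barrier at ωB97M-V/def2-TZVP 35.1 kcal/mol: 0.1 kcal/mol apart, within the allowance; without the median added the miss is 0.7 kcal/mol; this step is itself among the 118 steps counted.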